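`C[C@:4]1([CH:8]=O)[CH:2]=[CH:5][CH:9]=[C:7]1C1CC1`

As drawn, the five-membered ring has one saturated carbon, C4, and this carbon carries a methyl group and the formyl carbon C8. Next to C4 stand two ring carbons: C2, which bears one hydrogen, and C7, which bears the cyclopropyl group. The step as drawn is `C[C@:4]1([CH:8]=O)[CH:2]=[CH:5][CH:9]=[C:7]1C1CC1>>C[C:4]1=[C:7](C2CC2)[CH:9]=[CH:5][C@@H:2]1[CH:8]=O`. As drawn, from left to right, this step is a [1,5]-sigmatropic shift of an acyl group around a cyclopentadiene ring. The formyl carbon C8 moves from C4 to the neighbouring ring carbon C2: C8-C4 breaks and C8-C2 forms. In the ring, C4-C7 and C5-C9 each rise to a double bond, while C2-C5 and C9-C7 each drop to a single bond. On the right, C2 is the saturated ring carbon and bears a hydrogen and the formyl group. C4 keeps its methyl group, and C7 keeps its cyclopropyl group.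

The forecaster reasoned that the carbonyl carbon could bridge C4 and C2 at the crossing point. The forecaster expected a barrier well below that of an alkyl shift. It reasoned that the migrating carbon would keep more bonding there than a saturated alkyl carbon would. The forecaster pictured C8-C4 lengthening as C8-C2 shortened in one motion, with neither change leading the other. It expected no plateau like an intermediate, and it expected a single concerted stage. The crossing point should be central.

Now to the path itself. In what follows, energies are given in electronic energy at B3LYP-D3(BJ)/def2-SVP in the gas phase, unless something else is named, and a barrier is counted from the minimum at the reactant end of the path. Throughout, the bond orders are of Wiberg's kind, in the IAO basis. Take C8 and its bonds to C2 and C4 as the pair to follow. 25% into the stretch of the path in which the bonds change, the electronic energy at B3LYP-D3(BJ)/def2-SVP in the gas phase stands at 7.3 kcal/mol above the minimum at the reactant end of the path; C8-C2 is 2.12 Å long (bond order 0.15), C8-C4 is 1.61 Å long (0.81).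

Where does the transition state lie? The transition state lies at 45% of the stretch of the path in which the bonds change. Take the same two bonds there. 45% into the stretch of the path in which the bonds change, the electronic energy at B3LYP-D3(BJ)/def2-SVP in the gas phase stands at 14.4 kcal/mol above the minimum at the reactant end of the path; C8-C2 is 1.83 Å long (bond order 0.48), C8-C4 is 1.83 Å long (0.47).

How high is this saddle point? The calculation gives a barrier of 15.5 kcal/mol in electronic energy above the minimum at the reactant end of the path at ωB97M-V/def2-TZVP//B3LYP-D3(BJ)/def2-SVP in the gas phase. Alongside it stands a barrier of 14.4 kcal/mol in electronic energy above the minimum at the reactant end of the path at B3LYP-D3(BJ)/def2-SVP in the gas phase. The blind forecast of 19.0 kcal/mol for the barrier in electronic energy above the minimum at the reactant end of the path at B3LYP-D3(BJ)/def2-SVP in the gas phase came out 4.6 kcal/mol too high.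

Do the two bonds at C8 change together or one after the other? The blind forecast that the two bonds would change together along the path holds: along the path C8-C4 and C8-C2 change together. C8-C2 reaches half of its change at 45% of the stretch of the path in which the bonds change, and C8-C4 reaches half of its change at 45% of that stretch.

How far has the crossing come at the saddle point? The blind forecast that the transition state would be central holds: the two forming and breaking bonds have made 49% of their change in bond order at the transition state, on average: by that measure (under 40% early, over 60% late) it is central; where it lies on the way, in per cent of the stretch, is another measure. Concerning the profile as a whole, the blind forecast that the path would run in one stage holds: the path has a single stage.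

Past the saddle point, the same two bonds remain the ones to follow. 76% into the stretch of the path in which the bonds change, the electronic energy at B3LYP-D3(BJ)/def2-SVP in the gas phase stands at 4.6 kcal/mol above the minimum at the reactant end of the path; C8-C2 is 1.58 Å long (bond order 0.86), C8-C4 is 2.18 Å long (0.12). At 76% of that stretch the path is not yet at its end: the energy there lies 5.2 kcal/mol above the minimum at the product end of the path. The balance of the step is a reaction energy in electronic energy between the minima at the two ends of the path at B3LYP-D3(BJ)/def2-SVP in the gas phase that comes to -0.6 kcal/mol.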